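`C[c:3]1[n:7][n:9][n:5](-c2ccc(-c3ccccc3)cc2)[n:1]1`

One position changes across this series: the carbon of the benzene ring para to the ring nitrogen N5. Twelve groups are tried there. Six are benzene rings: phenyl, 2-fluorophenyl, 3-fluorophenyl, 4-fluorophenyl, pentafluorophenyl and 3-chlorophenyl. A seventh, 3-furyl, is a five-membered ring that holds an oxygen atom. Isopropoxy and trifluoromethoxy are joined to the benzene ring through oxygen, while difluoromethyl, cyclobutyl and acetoxymethyl are joined through a saturated carbon.

The reacting part is common to all of them, as the phenyl reactant `C[c:3]1[n:7][n:9][n:5](-c2ccc(-c3ccccc3)cc2)[n:1]1` illustrates. Its five-membered ring is built from N1, N5, N9, N7 and C3, with four nitrogen atoms and one carbon. C3 carries a methyl group and N5 carries the benzene ring. Written for the isopropoxy member, the step is `CC(C)Oc1ccc(-[n:5]2[n:9][n:7][c:3](C)[n:1]2)cc1>>CC(C)Oc1ccc([N-:5][N+:1]#[C:3]C)cc1.[N:7]#[N:9]`. Two ring bonds break, C3-N7 and N5-N9. N7 and N9 leave as `[N:7]#[N:9]`, drawn with a triple bond N9-N7. The atoms C3, N1 and N5 stay bonded as an open chain, drawn in `C[C:3]#[N+:1][N-:5]c1ccc(OC(C)C)cc1` with a triple bond C3-N1, a positive charge on N1 and a negative charge on N5. In all twelve members these five atoms have the same neighbours, and the variation begins only beyond the benzene ring on N5.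

How high is the barrier for this step, and how does it vary with the group at the para carbon? Energies enter the discussion at this point. Unless something else is named, an energy here is an electronic energy at ωB97M-V/def2-TZVP on geometries from B3LYP-D3(BJ)/def2-SVP in the gas phase, and a barrier is counted from the minimum at the reactant end of the path.

Setting an oxygen-linked group beside a fluorinated benzene ring, the barrier in electronic energy above the minimum at the reactant end of the path at ωB97M-V/def2-TZVP//B3LYP-D3(BJ)/def2-SVP in the gas phase for the isopropoxy member, 48.0 kcal/mol, is higher than that for the 2-fluorophenyl member, 46.7 kcal/mol. For difluoromethyl and trifluoromethoxy, each with fluorine on a carbon outside any ring, the barrier in electronic energy above the minimum at the reactant end of the path at ωB97M-V/def2-TZVP//B3LYP-D3(BJ)/def2-SVP in the gas phase for the difluoromethyl member, 45.8 kcal/mol, and that for the trifluoromethoxy member, 45.8 kcal/mol, are about the same. Within the fluorinated benzene rings, one fluorine and five can be placed side by side: the barrier in electronic energy above the minimum at the reactant end of the path at ωB97M-V/def2-TZVP//B3LYP-D3(BJ)/def2-SVP in the gas phase for the 3-fluorophenyl member, 46.5 kcal/mol, and that for the pentafluorophenyl member, 45.8 kcal/mol, are about the same. A saturated ring enters the comparison next to a benzene ring with fluorine at its own para carbon: the barrier in electronic energy above the minimum at the reactant end of the path at ωB97M-V/def2-TZVP//B3LYP-D3(BJ)/def2-SVP in the gas phase for the 4-fluorophenyl member, 46.8 kcal/mol, and that for the cyclobutyl member, 47.4 kcal/mol, are about the same. The ester-bearing group meets a chlorine-bearing ring: the barrier in electronic energy above the minimum at the reactant end of the path at ωB97M-V/def2-TZVP//B3LYP-D3(BJ)/def2-SVP in the gas phase for the acetoxymethyl member, 46.5 kcal/mol, and that for the 3-chlorophenyl member, 46.5 kcal/mol, are about the same. The plain benzene ring and the oxygen-containing ring make the final pair: the barrier in electronic energy above the minimum at the reactant end of the path at ωB97M-V/def2-TZVP//B3LYP-D3(BJ)/def2-SVP in the gas phase for the phenyl member, 46.9 kcal/mol, and that for the 3-furyl member, 46.9 kcal/mol, are about the same. Over the whole series, the calculation finds a range of 2.2 kcal/mol between the lowest and the highest value of the barrier in electronic energy above the minimum at the reactant end of the path at ωB97M-V/def2-TZVP//B3LYP-D3(BJ)/def2-SVP in the gas phase in the series.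

How far have the two breaking bonds come at the transition state? Bond orders are Wiberg bond orders in the IAO basis, at B3LYP-D3(BJ)/def2-SVP. The transition state is late in all twelve members. The two breaking bonds have made 69% of their change in bond order on average at the transition state of the isopropoxy member, and the two breaking bonds have made 68% of their change in bond order on average at the transition state of the phenyl member. The optimised structures have C3-N7 at 1.78 Å and N5-N9 at 2.19 Å, beside C3-N7 at 1.77 Å and N5-N9 at 2.20 Å at the transition state of the pentafluorophenyl member. How evenly do the two bonds change? The computed values include a synchronicity of 0.88 at the transition state of the isopropoxy member and a synchronicity of 0.88 at the transition state of the pentafluorophenyl member.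

One quantity remains, the energy of the product end of the path, with the open chain and the departing nitrogen. For the two oxygen-linked groups, the calculation places a reaction energy for the isopropoxy member of 22.5 kcal/mol in electronic energy between the minima at the two ends of the path at ωB97M-V/def2-TZVP//B3LYP-D3(BJ)/def2-SVP in the gas phase. Beside it stands a reaction energy for the trifluoromethoxy member of 19.2 kcal/mol in electronic energy between the minima at the two ends of the path at ωB97M-V/def2-TZVP//B3LYP-D3(BJ)/def2-SVP in the gas phase. Two of the groups joined through saturated carbon come with a reaction energy for the cyclobutyl member of 21.5 kcal/mol in electronic energy between the minima at the two ends of the path at ωB97M-V/def2-TZVP//B3LYP-D3(BJ)/def2-SVP in the gas phase and a reaction energy for the acetoxymethyl member of 19.8 kcal/mol in electronic energy between the minima at the two ends of the path at ωB97M-V/def2-TZVP//B3LYP-D3(BJ)/def2-SVP in the gas phase. The third appears in company with the ring that carries five fluorines, as a reaction energy for the difluoromethyl member of 18.9 kcal/mol in electronic energy between the minima at the two ends of the path at ωB97M-V/def2-TZVP//B3LYP-D3(BJ)/def2-SVP in the gas phase and a reaction energy for the pentafluorophenyl member of 18.9 kcal/mol in electronic energy between the minima at the two ends of the path at ωB97M-V/def2-TZVP//B3LYP-D3(BJ)/def2-SVP in the gas phase. The two rings of the final pair above give a reaction energy for the phenyl member of 20.5 kcal/mol in electronic energy between the minima at the two ends of the path at ωB97M-V/def2-TZVP//B3LYP-D3(BJ)/def2-SVP in the gas phase and a reaction energy for the 3-furyl member of 20.5 kcal/mol in electronic energy between the minima at the two ends of the path at ωB97M-V/def2-TZVP//B3LYP-D3(BJ)/def2-SVP in the gas phase. Among the singly substituted benzene rings there are a reaction energy for the 2-fluorophenyl member of 20.1 kcal/mol in electronic energy between the minima at the two ends of the path at ωB97M-V/def2-TZVP//B3LYP-D3(BJ)/def2-SVP in the gas phase and a reaction energy for the 3-fluorophenyl member of 20.0 kcal/mol in electronic energy between the minima at the two ends of the path at ωB97M-V/def2-TZVP//B3LYP-D3(BJ)/def2-SVP in the gas phase. The remaining two are a reaction energy for the 4-fluorophenyl member of 20.3 kcal/mol in electronic energy between the minima at the two ends of the path at ωB97M-V/def2-TZVP//B3LYP-D3(BJ)/def2-SVP in the gas phase and a reaction energy for the 3-chlorophenyl member of 19.9 kcal/mol in electronic energy between the minima at the two ends of the path at ωB97M-V/def2-TZVP//B3LYP-D3(BJ)/def2-SVP in the gas phase.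

Does the reaction energy go along with the barrier here?

Among the twelve members, in every pair that differs in both, the lower barrier in electronic energy above the minimum at the reactant end of the path at ωB97M-V/def2-TZVP//B3LYP-D3(BJ)/def2-SVP in the gas phase goes with the lower reaction energy between the minima at the two ends of the path.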